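Which bonds change when the two molecules of `CC(Cl)=[C:3]=[O:1].C[C:2](F)=[C:4]=O>>C/C(Cl)=[C:3]1\[O:1][C:4](=O)[C@:2]1(C)F` combine, and how large is the correction between the two reaction energies of this step? C2-C3 and C4-O1 have to be made as new bonds, while C2-C4 and C3-O1 each drop to a single bond. As drawn, from left to right, this step is a [2+2] cycloaddition of two ketenes to a 4-alkylidene beta-lactone (the diketene type). The reactant `CC(Cl)=[C:3]=[O:1]` is a ketene with C3 as its central carbon and O1 as its oxygen; the unlabelled end carbon, doubly bonded to C3, bears a chlorine atom and a methyl group. The reactant `C[C:2](F)=[C:4]=O` is a ketene too, with C4 as its central carbon and C2 as its end carbon, and C2 bears a fluorine atom and a methyl group. C2-C3 links the end carbon of the fluorine-bearing ketene to the central carbon of the chlorine-bearing ketene. C4-O1 links the central carbon of the fluorine-bearing ketene to the oxygen of the chlorine-bearing ketene. The product `C/C(Cl)=[C:3]1\[O:1][C:4](=O)[C@:2]1(C)F` is a single molecule with a four-membered ring, read round as C3, O1, C4 and C2. In this ring, O1 is the ring oxygen and C4 is the carbonyl carbon of the lactone. C3 carries the double bond outside the ring, to the carbon with the chlorine atom and the methyl group. C2 is a stereocentre, with its configuration given in the drawing.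

Both reaction energies are differences between the separate, relaxed molecules of the two sides, product side less reactant side; the class is one in which two molecules become one; geometries, harmonic frequencies and energies are all computed at B3LYP-D3(BJ)/def2-SVP in the gas phase; free energies are for ideal gases at 298.15 K, each species at 1 atm. The correction of this step is +17.3 kcal/mol: its reaction energy is -47.8 kcal/mol in electronic energy and -30.5 kcal/mol in free energy. The entropy term alone comes to +14.8 kcal/mol: the product is one molecule where two moved and turned freely, and that motion is now vibration; the remaining +2.5 kcal/mol of the correction comes from zero-point energy and thermal enthalpy. Class aside, over 22,021 computed steps in which two molecules become one, none larger than 28 non-hydrogen atoms, +18.1 kcal/mol is the median correction, and from +16.1 kcal/mol to +19.7 kcal/mol lie four in five; without a class to go by, the estimate is the electronic reaction energy plus 18.1 kcal/mol, give or take 2.0 kcal/mol. The margin is too narrow for some kinds of joining, though, whose correction is only about 15 kcal/mol. Narrowed to this class (134 counted steps) the median correction is +17.4 kcal/mol and four in five fall between +16.9 kcal/mol and +18.1 kcal/mol; this step lies inside that range. The reaction energy in free energy of a further step of this class is estimated by its electronic reaction energy plus 17.4 kcal/mol, the margin being 0.7 kcal/mol, as far as that range reaches from the median; such a margin covers the correction alone and says nothing of how accurate either reaction energy is. On this step, by the count of molecules alone, -47.8 kcal/mol plus 18.1 kcal/mol gives -29.7 kcal/mol, 0.8 kcal/mol from the computed -30.5 kcal/mol: inside the count's margin of 2.0 kcal/mol. With the class's median instead, -47.8 kcal/mol plus 17.4 kcal/mol makes -30.4 kcal/mol, 0.1 kcal/mol away from the computed -30.5 kcal/mol, inside the class's margin of 0.7 kcal/mol; here the class's rule comes nearer.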